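Let us begin with what the forecaster could see, and what it could not. It had the structures, the bonds that change, the level and the medium in front of it, and it saw no number of the calculation. You are in the same seat now, so look at the step as drawn: `O=[S:6]1(=O)[CH2:2][C:7](c2ccccc2F)=[C:5](C(F)(F)F)[CH2:8]1>>O=[S:6]=O.Fc1ccccc1[C:7](=[CH2:2])[C:5](C(F)(F)F)=[CH2:8]`. As drawn, from left to right, this step is a cheletropic loss of sulfur dioxide from a 3-sulfolene to a diene.

What can you read off that drawing? The ring has five members. S6 carries two oxygens and sits between the methylene carbons C2 and C8, while C7 and C5 share the ring double bond. C7 bears the fluorophenyl group and C5 bears the trifluoromethyl group. C2-S6 and C8-S6 break and sulfur dioxide leaves. C2-C7 and C5-C8 each rise to a double bond, and C7-C5 drops to a single bond.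

What would a forecaster make of those two groups? The forecaster reasoned that the fluorophenyl group should conjugate with the forming double bond. It thought the trifluoromethyl group would hinder the build-up of pi density next to it. The forecaster judged that the two effects would roughly cancel. It expected a barrier a little below that of the unsubstituted ring, with the aryl conjugation making the small difference. And the position of the transition state? The forecaster reasoned that the step would cost energy overall, so the transition state should lie toward the product side, and it called that position late. It expected C8-S6, on the side of the trifluoromethyl group, to lag slightly. It expected C2-S6, next to the aryl-bearing carbon, to stretch a bit further.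

Now you can turn to the calculation, and one convention comes with it: what follows is electronic energy at ωB97M-V/def2-TZVP on geometries from B3LYP-D3(BJ)/def2-SVP in the gas phase wherever nothing else is named, with each barrier counted from the minimum at the reactant end of the path. Where does the path end? For the change from the ring to the diene and sulfur dioxide, the calculation gives a reaction energy in electronic energy between the minima at the two ends of the path at ωB97M-V/def2-TZVP//B3LYP-D3(BJ)/def2-SVP in the gas phase that comes to 13.2 kcal/mol. And how high is the climb on the way there? The path passes over a 34.8 kcal/mol barrier in electronic energy above the minimum at the reactant end of the path at ωB97M-V/def2-TZVP//B3LYP-D3(BJ)/def2-SVP in the gas phase. The blind forecast of 33.0 kcal/mol for the barrier in electronic energy above the minimum at the reactant end of the path at ωB97M-V/def2-TZVP//B3LYP-D3(BJ)/def2-SVP in the gas phase was 1.8 kcal/mol too low, which counts as a hit.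

Next, take the two bonds that break. The optimised reactant has C2-S6 measuring 1.83 Å at the reactant end of the path and C8-S6 measuring 1.83 Å. Go to the top of the path, and the structure there has C2-S6 measuring 2.23 Å at the transition state. The forecast of 2.45 Å for C2-S6 was 0.22 Å too long. Its partner on the other side of the sulfur comes with C8-S6 measuring 2.39 Å. The forecast of 2.35 Å for C8-S6 was 0.04 Å too short, which counts as a hit. But the guess that C8-S6 would lag and C2-S6 would stretch further does not hold: C8-S6 is the longer of the two at the transition state.

What do the electrons do meanwhile? One more convention is needed here: the bond orders are of Wiberg's kind, in the IAO basis and the charges are IAO charges, at B3LYP-D3(BJ)/def2-SVP. The two bonds to sulfur stand with C2-S6 with a bond order of 0.39 at the transition state and C8-S6 with a bond order of 0.31. Inside the carbon chain you find C2-C7 with a bond order of 1.35, C5-C8 with a bond order of 1.40 and C7-C5 with a bond order of 1.40. For the sulfur atom, compare 1.93 e on S6 at the reactant end of the path with 1.53 e on S6 at the transition state.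

So how far has the step come at its top? C2-S6 has covered 50% of the way to its product bond order, and C8-S6 has covered 58% of the way to its product bond order. On average the two breaking bonds stand at 54% of their change in bond order, and the calculation adds a synchronicity of 0.92 at the transition state. Along the path the bonds change in one stage. The blind forecast that the transition state would be late does not hold: this is a central transition state.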